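Question: for the ring expansion `N[C:9]1=[C:8](O)[CH:2]=[C:7]1[C:5]#[CH:1]>>N[C:9]1=[C:8](O)[CH:2]=[C:7]=[C:5]=[CH:1]1`, which bonds change, and how high is the barrier at each of the levels applied to it?

Answer. C9-C1 forms and C9-C7 breaks. The reactant `N[C:9]1=[C:8](O)[CH:2]=[C:7]1[C:5]#[CH:1]` is a four-membered carbon ring made of C9, C8, C2 and C7. C9 carries the amino group, C8 the hydroxyl group, C2 a hydrogen, and C7 the ethynyl group, whose carbons are C5 and the terminal C1. When C1 becomes attached to C9 and C9 lets go of C7, the two ethynyl carbons are taken into the ring. The product `N[C:9]1=[C:8](O)[CH:2]=[C:7]=[C:5]=[CH:1]1` is therefore a six-membered ring that runs through C9, C8, C2, C7, C5 and C1. In the drawings the triple bond C1-C5 drops to a double bond, and C7-C5 rises to a double bond, so that C2, C7, C5 and C1 carry three double bonds in a row. Both substituents stay on their carbons throughout.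

How high is the saddle point between these two minima, and how far does the answer depend on the level chosen? A convention is needed for this: energies are given in electronic energy at B3LYP-D3(BJ)/def2-SVP in the gas phase, unless something else is named, and a barrier is counted from the minimum at the reactant end of the path. The geometry's own level is B3LYP-D3(BJ)/def2-SVP; every other level is a single point on the structures optimised there. For the step as optimised, the calculation finds a barrier in electronic energy above the minimum at the reactant end of the path at B3LYP-D3(BJ)/def2-SVP in the gas phase that comes to 62.9 kcal/mol, and the two ends of the path are separated by a reaction energy in electronic energy between the minima at the two ends of the path at B3LYP-D3(BJ)/def2-SVP in the gas phase that comes to -38.2 kcal/mol.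

What does the dispersion term contribute? With that term left out, the result is a barrier in electronic energy above the minimum at the reactant end of the path at B3LYP/def2-SVP//B3LYP-D3(BJ)/def2-SVP in the gas phase that comes to 64.6 kcal/mol. Stated as a shift, at B3LYP-D3(BJ)/def2-SVP, in electronic energy, the D3(BJ) dispersion term lowers the barrier, counted from the minimum at the reactant end of the path, by 1.7 kcal/mol. The reaction energy belonging to this single point is a reaction energy in electronic energy between the minima at the two ends of the path at B3LYP/def2-SVP//B3LYP-D3(BJ)/def2-SVP in the gas phase that comes to -35.7 kcal/mol.

What comes out at the remaining level? The single points there yield a barrier in electronic energy above the minimum at the reactant end of the path at M06-2X/def2-TZVP//B3LYP-D3(BJ)/def2-SVP in the gas phase that comes to 56.9 kcal/mol, beside a reaction energy in electronic energy between the minima at the two ends of the path at M06-2X/def2-TZVP//B3LYP-D3(BJ)/def2-SVP in the gas phase that comes to -36.1 kcal/mol. Against the geometry's own level, in electronic energy in the gas phase, the change from B3LYP-D3(BJ)/def2-SVP to M06-2X/def2-TZVP//B3LYP-D3(BJ)/def2-SVP lowers the barrier, counted from the minimum at the reactant end of the path, by 6.0 kcal/mol.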